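`CO[C:6](C)=[C:8]=O.COC(C)=[C:7]=[O:4]`

C6-C7 and C8-O4 are the two bonds that have to be made. No bond is cut outright: in the same step C6-C8 drops to a single bond and C7-O4 drops to a single bond. The whole change, with the reacting atoms labelled, is `CO[C:6](C)=[C:8]=O.COC(C)=[C:7]=[O:4]>>CO/C(C)=[C:7]1/[C@@:6](C)(OC)[C:8](=O)[O:4]1`.

The two partners are the same molecule, methoxy(methyl)ketene, `COC(C)=C=O`. One carbon carries a methoxy group and a methyl group and is double-bonded to a central carbon, and that central carbon is double-bonded to oxygen. Only the labels tell the two copies apart. In one copy, `CO[C:6](C)=[C:8]=O`, the reacting atoms are C6, the carbon that bears the methoxy and methyl groups, and C8, the central carbon. The oxygen on C8 carries no label and stays on C8. In the other copy, `COC(C)=[C:7]=[O:4]`, the reacting atoms are the central carbon C7 and its oxygen O4. The carbon bearing the methoxy and methyl groups in this copy carries no label and gains no new bond.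

The product is `CO/C(C)=[C:7]1/[C@@:6](C)(OC)[C:8](=O)[O:4]1`. Its ring has four atoms, and going round it they run C6, C7, O4, C8. C8 keeps its unlabelled oxygen as a carbonyl group and is also bonded to the ring oxygen O4, so the ring holds an ester linkage. C6 keeps its methyl and methoxy groups and is now a ring carbon with four different substituents, drawn with one configuration. C7 stands in the ring and keeps a double bond to the unlabelled carbon outside the ring, and that carbon still holds the methoxy and methyl groups of its ketene. One methoxy group and one methyl group therefore end up on the ring, and the other pair ends up on the alkene carbon outside it.

A card of this reaction's class is counted over 37 reactions that we have computed ourselves, each with a path that joins its two ends; each is, as drawn, a [2+2] cycloaddition of two ketenes to a 4-alkylidene beta-lactone (the diketene type); all of them pair two disubstituted ketenes. Energies are electronic energies at ωB97M-V/def2-TZVP//B3LYP-D3(BJ)/def2-SVP in the gas phase; a barrier counts from the separated molecules. On the card the middle eight tenths of the barriers run from 12.7 kcal/mol to 23.3 kcal/mol, around a median of 16.9 kcal/mol. Tried on its own members, each left out in turn, the median of the others misses the calculated barrier by 3.6 kcal/mol on the mean; 38% of these estimates lie within two kcal/mol. For this reaction the estimate, the median of the other members, is 17.0 kcal/mol. Computed for this reaction itself, the barrier is 11.5 kcal/mol. This barrier lies under the lower end of the span in which eight of ten of the card's barriers lie. At 5.5 kcal/mol too high, the estimate's miss is larger than the card's mean error of 3.6 kcal/mol. At the saddle point, for C6-C7 eight of ten of the card's reactions have 1.76 Å to 2.11 Å, the card estimates 1.99 Å, and the calculation gives 2.07 Å; for C8-O4 eight of ten of the card's reactions have 2.18 Å to 2.48 Å, the card estimates 2.35 Å, and the calculation gives 2.41 Å. By how far its bonds have changed, this is an early transition state.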